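I begin with the bonds, and I write the step down to read them: `F[C:3]([CH+]/[CH:7]=[CH:2]/F)=[CH2:4]>>F[C+:3]1C=[CH:7][C@H:2](F)[CH2:4]1`. C4-C2 forms, and it is the one new bond. C4-C3 drops to a single bond. C7-C2 drops to a single bond, and the bond from C7 to the unlabelled carbon rises to a double bond. The formal charge stands on the carbon between C3 and C7 on the left, and on C3 on the right. The product is a five-membered ring with fluorine on two of its carbons. The step drawn here, read from left to right, is a 4 pi electrocyclic ring closure of a pentadienyl cation.

How high is the climb from the open chain to the saddle point? Which energy do I quote as that height? Does the number move when I swap the kind of energy, the method or the surroundings? Where does the path end?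

I fix my convention now: energies are given in electronic energy at ωB97M-V/def2-TZVP//B3LYP-D3(BJ)/def2-SVP in the gas phase, unless something else is named, and a barrier is counted from the reactant at its lowest located minimum. My starting number is a 12.1 kcal/mol barrier in electronic energy above the reactant at its lowest located minimum at ωB97M-V/def2-TZVP//B3LYP-D3(BJ)/def2-SVP in the gas phase.

Now I walk through the kinds of energy, one term at a time. Zero-point energy is the vibrational energy a molecule keeps even at absolute zero. With that term in, I write down an 11.8 kcal/mol barrier in electronic energy with zero-point energy above the reactant at its lowest located minimum at ωB97M-V/def2-TZVP//B3LYP-D3(BJ)/def2-SVP in the gas phase. Enthalpy is the next stop, and there I have an 11.0 kcal/mol barrier in enthalpy above the reactant at its lowest located minimum at ωB97M-V/def2-TZVP//B3LYP-D3(BJ)/def2-SVP in the gas phase. Free energy comes after it, and the calculation offers a 12.7 kcal/mol barrier in free energy (harmonic, 1 atm) above the reactant at its lowest located minimum at ωB97M-V/def2-TZVP//B3LYP-D3(BJ)/def2-SVP in the gas phase. I switch the standard state and note a 12.7 kcal/mol barrier in free energy (harmonic, 1 M) above the reactant at its lowest located minimum at ωB97M-V/def2-TZVP//B3LYP-D3(BJ)/def2-SVP in the gas phase. Then I treat the low modes differently and get a 12.6 kcal/mol barrier in free energy (low modes after Grimme, 1 atm) above the reactant at its lowest located minimum at ωB97M-V/def2-TZVP//B3LYP-D3(BJ)/def2-SVP in the gas phase. One switch remains, the standard state again, which leaves a 12.6 kcal/mol barrier in free energy (low modes after Grimme, 1 M) above the reactant at its lowest located minimum at ωB97M-V/def2-TZVP//B3LYP-D3(BJ)/def2-SVP in the gas phase.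

Next I hold the structures still and change the method. Keeping the structures of the saddle point and of the minima on both sides as B3LYP-D3(BJ)/def2-SVP gave them, the barrier in electronic energy above the reactant at its lowest located minimum in the gas phase is 15.4 kcal/mol at B3LYP-D3(BJ)/def2-SVP, 15.0 kcal/mol at B3LYP-D3(BJ)/def2-TZVP, 13.6 kcal/mol at M06-2X/6-311+G(d,p), 13.7 kcal/mol at PBE0-D3(BJ)/def2-SVP and 12.1 kcal/mol at ωB97M-V/def2-TZVP. I take the comparisons with the geometry's own method one by one. The basis set goes first: going from B3LYP-D3(BJ)/def2-SVP to B3LYP-D3(BJ)/def2-TZVP//B3LYP-D3(BJ)/def2-SVP, in electronic energy in the gas phase, moves the barrier, counted from the reactant at its lowest located minimum, by 0.4 kcal/mol, which counts as about the same. Now a different functional: going from B3LYP-D3(BJ)/def2-SVP to M06-2X/6-311+G(d,p)//B3LYP-D3(BJ)/def2-SVP, in electronic energy in the gas phase, lowers the barrier, counted from the reactant at its lowest located minimum, by 1.8 kcal/mol. Then one more functional: going from B3LYP-D3(BJ)/def2-SVP to PBE0-D3(BJ)/def2-SVP//B3LYP-D3(BJ)/def2-SVP, in electronic energy in the gas phase, lowers the barrier, counted from the reactant at its lowest located minimum, by 1.7 kcal/mol.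

The surroundings are the last thing I vary, and I take one solvent at a time. I start with this continuum model: going from the gas phase to a conductor-like polarizable continuum model of toluene at B3LYP-D3(BJ)/def2-SVP, in electronic energy, moves the barrier, counted from the reactant at its lowest located minimum, by 0.9 kcal/mol, which counts as about the same. I keep the solvent and change the model: going from the gas phase to the SMD (solvation model based on density) continuum model of toluene at B3LYP-D3(BJ)/def2-SVP, in electronic energy, lowers the barrier, counted from the reactant at its lowest located minimum, by 1.6 kcal/mol. Now I change the solvent: going from the gas phase to a conductor-like polarizable continuum model of acetonitrile at B3LYP-D3(BJ)/def2-SVP, in electronic energy, lowers the barrier, counted from the reactant at its lowest located minimum, by 1.4 kcal/mol. Again I keep the solvent and change the model: going from the gas phase to the SMD (solvation model based on density) continuum model of acetonitrile at B3LYP-D3(BJ)/def2-SVP, in electronic energy, lowers the barrier, counted from the reactant at its lowest located minimum, by 2.2 kcal/mol.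

That leaves the end of the path. The step ends at a -25.5 kcal/mol reaction energy in electronic energy between the minima at the two ends of the path at ωB97M-V/def2-TZVP//B3LYP-D3(BJ)/def2-SVP in the gas phase. The geometry's method gives a -19.2 kcal/mol reaction energy in electronic energy between the minima at the two ends of the path at B3LYP-D3(BJ)/def2-SVP in the gas phase.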